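`C[N+:6](=[CH2:1])[N-:4]C(=O)C(F)(F)F.c1coc(C[C:3]#[CH:8])n1`

Notes to self, for when this comes up again. Start with the atoms. In the first partner, N6 carries a methyl group and a double bond to C1, a bare methylene end, and it has the formal positive charge. N4 is joined to N6, has the formal negative charge and carries a trifluoroacetyl group. In the second partner, C8 is the terminal alkyne carbon and carries only its hydrogen. C3, the inner alkyne carbon, carries a methylene group that leads to an oxazole ring. The step as drawn:

`C[N+:6](=[CH2:1])[N-:4]C(=O)C(F)(F)F.c1coc(C[C:3]#[CH:8])n1>>C[N:6]1[CH2:1][CH:8]=[C:3](Cc2ncco2)[N:4]1C(=O)C(F)(F)F`

The step drawn here, read from left to right, is a 1,3-dipolar cycloaddition of an azomethine imine to an alkyne.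

Reading the labels across: C1-C8 forms and N4-C3 forms. C1-N6 drops to a single bond. C8-C3, drawn triple on the left, is drawn double on the right. The product holds a five-membered ring with its two nitrogens adjacent. The methyl group, the trifluoroacetyl group and the oxazole side chain all stay where they were.

The saddle point and the minima on both sides were optimised at B3LYP-D3(BJ)/def2-SVP, and every other level here is a single point on those geometries. Open questions for these notes: how high is this saddle point at the geometry's own level, what does each other level give for it, and how far apart do those numbers lie?

Here the level is B3LYP-D3(BJ)/def2-SVP in the gas phase, energies are told in electronic energy and a barrier is measured from the separated molecules, save where something else is named. The calculation gives this step a barrier of 5.3 kcal/mol above the separated molecules, in electronic energy at B3LYP-D3(BJ)/def2-SVP in the gas phase.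

Now the other levels, on the same saddle point. The first single point carries a barrier of 15.5 kcal/mol above the separated molecules, in electronic energy at B3LYP/def2-SVP//B3LYP-D3(BJ)/def2-SVP in the gas phase. Swapping the basis set brings a barrier of 4.7 kcal/mol above the separated molecules, in electronic energy at B3LYP-D3(BJ)/6-31G(d)//B3LYP-D3(BJ)/def2-SVP in the gas phase. The remaining single point yields a barrier of 10.8 kcal/mol above the separated molecules, in electronic energy at B3LYP-D3(BJ)/def2-TZVP//B3LYP-D3(BJ)/def2-SVP in the gas phase.

What about the two ends of the step, the separated partners and the ring product? The geometry's own level assigns a reaction energy of -65.3 kcal/mol between the separate, relaxed molecules of the two sides, in electronic energy at B3LYP-D3(BJ)/def2-SVP in the gas phase. The first single point carries a reaction energy of -55.3 kcal/mol between the separate, relaxed molecules of the two sides, in electronic energy at B3LYP/def2-SVP//B3LYP-D3(BJ)/def2-SVP in the gas phase. Next comes a reaction energy of -65.4 kcal/mol between the separate, relaxed molecules of the two sides, in electronic energy at B3LYP-D3(BJ)/6-31G(d)//B3LYP-D3(BJ)/def2-SVP in the gas phase. The remaining single point yields a reaction energy of -54.9 kcal/mol between the separate, relaxed molecules of the two sides, in electronic energy at B3LYP-D3(BJ)/def2-TZVP//B3LYP-D3(BJ)/def2-SVP in the gas phase.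

Back to the saddle point, for the distance between each level and the geometry's own, in the same order as above. For the first single point, from B3LYP-D3(BJ)/def2-SVP to B3LYP/def2-SVP//B3LYP-D3(BJ)/def2-SVP the barrier, counted from the separated molecules, rises by 10.2 kcal/mol; both barriers are in electronic energy in the gas phase. For the next, from B3LYP-D3(BJ)/def2-SVP to B3LYP-D3(BJ)/6-31G(d)//B3LYP-D3(BJ)/def2-SVP the barrier, counted from the separated molecules, moves by 0.6 kcal/mol: the two values count as about the same; both barriers are in electronic energy in the gas phase. Finally, from B3LYP-D3(BJ)/def2-SVP to B3LYP-D3(BJ)/def2-TZVP//B3LYP-D3(BJ)/def2-SVP the barrier, counted from the separated molecules, rises by 5.5 kcal/mol; both barriers are in electronic energy in the gas phase.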